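At the reactant end of the path, before any bond has started to change, no bond joins the nitrile imine `[CH:1]#[N+:4][NH-:8]` to the aldehyde `CO[C@H](C)[CH:5]=[O:6]`. The nitrile imine is a chain of three heavy atoms. C1 carries one hydrogen and is drawn with a triple bond to N4. N4 bears the formal positive charge, and N8, at the other end of the chain, bears the formal negative charge and one hydrogen. In the aldehyde, C5 and O6 make up the carbonyl group, and C5 carries one hydrogen. The whole step as drawn is `[CH:1]#[N+:4][NH-:8].CO[C@H](C)[CH:5]=[O:6]>>CO[C@H](C)[C@@H:5]1[NH:8][N:4]=[CH:1][O:6]1`. As drawn, from left to right, this step is a 1,3-dipolar cycloaddition of a nitrile imine to a carbonyl group.

Two new bonds join the molecules, each reaching from an end of the chain to an end of the carbonyl group. C1-O6 forms between the carbon end of the nitrile imine and the carbonyl oxygen. N8-C5 forms between the nitrogen end of the nitrile imine and the carbonyl carbon. O6-C5 drops to a single bond. C1-N4 is drawn as a triple bond in the reactant and as a double bond in the product. N4-N8 is drawn as a single bond on both sides of the arrow. The product `CO[C@H](C)[C@@H:5]1[NH:8][N:4]=[CH:1][O:6]1` contains a five-membered ring that runs from C5 through N8, N4, C1 and O6 and back to C5, with a hydrogen still on N8.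

At the reacting atoms the substitution is spare. C1 and N8 carry hydrogen alone, so the nitrile imine brings no group of its own. Next to C5 stands a carbon that bears a methoxy group, a methyl group and a hydrogen, and this is the one substituent on any of the reacting atoms. The product as drawn has stereocentres at that carbon and at C5. The drawing gives the two ends of the change, and the extent of each bond between those ends is a matter for the calculation. Between the two ends of the path lies a saddle point, at which C1, N4, N8, C5 and O6 form a ring of five atoms.

Energies are electronic, at B3LYP-D3(BJ)/def2-SVP in the gas phase, counted from the complex of the two partners; how far a bond has come means the share made of its change in Wiberg bond order between the path's two ends. 9.0 kcal/mol is the barrier, -47.6 kcal/mol the reaction energy. At the saddle point C1-O6 measures 2.16 Å (bond order 0.24) and N8-C5 measures 2.09 Å (bond order 0.35). On the mean the two forming bonds have come 28% of their way at the saddle point; the 54 steps of its class computed alike show a median of 26%, eight of ten between 25% and 29%: this step lies at the upper edge of that span, within a point of its end. Halved at the median of their reaction energies, -42.9 kcal/mol, these steps show a median of 26% at the saddle points of the more downhill half and of 27% in the other half: within a point of each other: in this class the two halves do not part; this step is of the more downhill half. Three classes computed alike, in the order of their median reaction energies, each with that median and with the median of how far the bonds have come at its saddle points: this step's class, 54 steps: -42.9 kcal/mol, 26%; a Diels-Alder reaction of a 2-pyrone with an alkene, 34 steps: -13.6 kcal/mol, 40%; an electrocyclic ring opening of a cyclobutene, 210 steps: -9.5 kcal/mol, 45%. In this step's class the bonds have come within 3 points of the class's median in eight of ten or more of the steps: so much to allow for on a next step of the class. At the more reliable ωB97M-V/def2-TZVP the median reaction energy for the Diels-Alder reaction of a 2-pyrone with an alkene would be about -21 kcal/mol in place of -13.6 kcal/mol.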